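Notes to self on a one-step rearrangement, forecast against calculation. What the forecaster could see: the two drawn structures, the bonds that change, and the method to be used. What it could not see: any energy, any length, any bond order.

The reactant is `[H]/N=C\C(O)/C(O)=N/C` and the product is `[H]/N=C\N(C)/C(O)=C\O`; with labels the whole step is `[H]/N=[CH:7]\[CH:9](O)/[C:3](O)=[N:6]/C>>[H]/N=[CH:7]\[N:6](C)/[C:3](O)=[CH:9]\O`. Reading the drawing: C7 is the iminomethyl carbon and starts out attached to C9, the carbon that bears a hydroxyl group. C9 is attached to C3, which bears the other hydroxyl group and is double-bonded to N6, the nitrogen with the methyl group. In the product C7 is attached to N6. So N6-C7 forms and C9-C7 breaks. As drawn, C3-C9 rises to a double bond and N6-C3 drops to a single bond. The reacting atoms C7, C9, C3 and N6 form a ring of four atoms at the transition state.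

Now the forecast, kept short. The forecaster pictured the migrating carbon passing over C3 while bonded to both ends of the three-atom unit. It reasoned that such a shift would be electronically costly and that the four-centre arrangement would add to the cost. The forecaster thought that the two hydroxyl groups and the imine function on C7 would take some of that cost away, but it still expected a high barrier. The forecaster judged the exchange of an imine and an alcohol for an enol and an amidine-like nitrogen to be roughly thermoneutral, so it expected a transition state near the middle of the path. From that it expected both partial bonds to be long and alike in length, and it guessed the forming one would be a little shorter because the forecaster thought of nitrogen as the smaller atom and of the new bond as the stronger one.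

On to the calculation, geometry to begin with. The optimised saddle point has a single imaginary frequency of 358i cm-1. For the new bond it shows N6-C7 at 1.52 Å at the transition state, and the forecast of 1.95 Å for N6-C7 was 0.43 Å too long. For reference, the same bond ends up as N6-C7 at 1.39 Å at the product end of the path. The old bond starts as C9-C7 at 1.52 Å at the reactant end of the path. At the saddle point the structure has C9-C7 at 1.86 Å at the transition state; the forecast of 2.10 Å for C9-C7 was 0.24 Å too long.

Next question: how high is the climb? A convention before any energy: the level is ωB97M-V/def2-TZVP//B3LYP-D3(BJ)/def2-SVP in the gas phase and the energies are given in electronic energy, unless something else is named; a barrier is counted from the minimum at the reactant end of the path. The computed path has a barrier of 52.7 kcal/mol in electronic energy above the minimum at the reactant end of the path at ωB97M-V/def2-TZVP//B3LYP-D3(BJ)/def2-SVP in the gas phase. The blind forecast of 45.0 kcal/mol for the barrier in electronic energy above the minimum at the reactant end of the path at ωB97M-V/def2-TZVP//B3LYP-D3(BJ)/def2-SVP in the gas phase was 7.7 kcal/mol too low. Between the two ends the calculation finds a 3.0 kcal/mol reaction energy in electronic energy between the minima at the two ends of the path at ωB97M-V/def2-TZVP//B3LYP-D3(BJ)/def2-SVP in the gas phase.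

Remaining question: where on the path does the saddle point sit? One more convention: by bond order is meant the Wiberg bond order in the IAO basis, by charge the IAO charge, at B3LYP-D3(BJ)/def2-SVP. Bond by bond, N6-C7 stands at 73% of its change in bond order at the transition state, and C9-C7 stands at 40% of its change in bond order. Averaged, the two forming and breaking bonds have made 56% of their change in bond order on average. As to position, the blind forecast that the transition state would be central holds: the transition state is central.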